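Which bonds have to be made and broken in `Fc1ccccc1[N+:4]([CH-:7][CH:1]=[CH2:8])=[CH2:3]>>Fc1ccccc1[N:4]1[CH:7]=[CH:1][CH2:8][CH2:3]1`? Read the labels across the arrow with me. C3-C8 forms: this new bond joins the two methylene ends of the open chain. N4-C3 drops to a single bond. C1-C8 drops to a single bond. C7-C1 rises to a double bond. As drawn, no bond breaks outright. On the left, N4 carries a plus charge and C7 a minus charge; on the right, both charges are gone. The fluorinated benzene ring stays on N4 on both sides. The product holds a five-membered ring with one nitrogen in it.

As drawn, from left to right, this step is a 1,5-electrocyclisation of a C-vinyl azomethine ylide.

What do you want to know now? How high is the barrier, and from where do you count it? What becomes of that number when you change the method, and what when you surround the molecule with a continuum? Keep in mind that one saddle point can be quoted as several numbers, all of them correct, and you will meet them one after another.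

Before you quote any figure, fix the convention: what follows is electronic energy at ωB97M-V/def2-TZVP on geometries from B3LYP-D3(BJ)/def2-SVP in the gas phase wherever nothing else is named, with each barrier counted from the reactant at its lowest located minimum. Your reference figure for this step is a barrier in electronic energy above the reactant at its lowest located minimum at ωB97M-V/def2-TZVP//B3LYP-D3(BJ)/def2-SVP in the gas phase that comes to 8.1 kcal/mol.

Is there another place to start counting? Look at the reactant end of the path, a starting point of its own, and you find a barrier in electronic energy above the minimum at the reactant end of the path at ωB97M-V/def2-TZVP//B3LYP-D3(BJ)/def2-SVP in the gas phase that comes to 8.1 kcal/mol.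

Now the method. What do other levels make of the very same structures? With the saddle point and the minima on both sides kept as optimised at B3LYP-D3(BJ)/def2-SVP, the barrier in electronic energy above the reactant at its lowest located minimum in the gas phase comes to 8.7 kcal/mol at B3LYP-D3(BJ)/def2-SVP, 9.8 kcal/mol at B3LYP-D3(BJ)/def2-TZVP, 7.7 kcal/mol at PBE0-D3(BJ)/def2-SVP, 8.4 kcal/mol at ωB97X-D/def2-SVP and 8.1 kcal/mol at ωB97M-V/def2-TZVP.

How far does each one stand from the level that made the geometries? Take the bigger basis first: going from B3LYP-D3(BJ)/def2-SVP to B3LYP-D3(BJ)/def2-TZVP//B3LYP-D3(BJ)/def2-SVP, in electronic energy in the gas phase, raises the barrier, counted from the reactant at its lowest located minimum, by 1.1 kcal/mol. Now swap the functional: going from B3LYP-D3(BJ)/def2-SVP to PBE0-D3(BJ)/def2-SVP//B3LYP-D3(BJ)/def2-SVP, in electronic energy in the gas phase, moves the barrier, counted from the reactant at its lowest located minimum, by 1.0 kcal/mol, which counts as about the same. Swap it once more, and going from B3LYP-D3(BJ)/def2-SVP to ωB97X-D/def2-SVP//B3LYP-D3(BJ)/def2-SVP, in electronic energy in the gas phase, moves the barrier, counted from the reactant at its lowest located minimum, by 0.3 kcal/mol, which counts as about the same.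

Last, what does a continuum around the molecule do to the count? Begin with the polarizable model: going from the gas phase to a conductor-like polarizable continuum model of acetonitrile at B3LYP-D3(BJ)/def2-SVP, in electronic energy, moves the barrier, counted from the reactant at its lowest located minimum, by 0.4 kcal/mol, which counts as about the same. Keep the solvent and change the model: going from the gas phase to the SMD (solvation model based on density) continuum model of acetonitrile at B3LYP-D3(BJ)/def2-SVP, in electronic energy, moves the barrier, counted from the reactant at its lowest located minimum, by 0.2 kcal/mol, which counts as about the same. Now change the solvent: going from the gas phase to a conductor-like polarizable continuum model of toluene at B3LYP-D3(BJ)/def2-SVP, in electronic energy, moves the barrier, counted from the reactant at its lowest located minimum, by 0.2 kcal/mol, which counts as about the same. Change the model once more: going from the gas phase to the SMD (solvation model based on density) continuum model of toluene at B3LYP-D3(BJ)/def2-SVP, in electronic energy, moves the barrier, counted from the reactant at its lowest located minimum, by 0.3 kcal/mol, which counts as about the same.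

And where does the step lead? The calculation finds a reaction energy of -42.9 kcal/mol in electronic energy between the minima at the two ends of the path at B3LYP-D3(BJ)/def2-SVP in the gas phase. The step also shows a reaction energy of -47.8 kcal/mol in electronic energy between the minima at the two ends of the path at ωB97M-V/def2-TZVP//B3LYP-D3(BJ)/def2-SVP in the gas phase.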